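I start with the drawing and what sits at the reacting atoms: `[CH:3]#[N+:9][CH2-:7].C1C[CH:2]=[C:8](C2OCCO2)C1>>C1C[C@@H:2]2[CH:3]=[N:9][CH2:7][C@:8]2(C2OCCO2)C1`. The alkene lies in a five-membered carbon ring. One alkene carbon, C8, also carries a second ring with two oxygen atoms, joined through the carbon between those oxygens. The other alkene carbon, C2, carries one hydrogen. In the other molecule, N9 stands between C3, which carries one hydrogen, and C7, which carries two; N9 has the formal positive charge and C7 the formal negative one. As drawn, from left to right, this step is a 1,3-dipolar cycloaddition of a nitrile ylide to an alkene. C3-C2 and C7-C8 are the new bonds, C3-N9 drops from a triple to a double bond, and C2-C8 drops to a single bond. In the product, C8 has four carbon neighbours.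

How high is the saddle point between these two partners? Which number do I quote for it, and how does that number move with the kind of energy?

The setting, unless another is named: electronic energy, ωB97M-V/def2-TZVP//B3LYP-D3(BJ)/def2-SVP, the gas phase, with a barrier measured from the separated molecules. On that footing the calculation finds a 7.3 kcal/mol barrier above the separated molecules, in electronic energy at ωB97M-V/def2-TZVP//B3LYP-D3(BJ)/def2-SVP in the gas phase. Zero-point energy is the first correction, and with it the step has an 8.8 kcal/mol barrier above the separated molecules, in electronic energy with zero-point energy at ωB97M-V/def2-TZVP//B3LYP-D3(BJ)/def2-SVP in the gas phase. Enthalpy comes next, where the step shows an 8.0 kcal/mol barrier above the separated molecules, in enthalpy at ωB97M-V/def2-TZVP//B3LYP-D3(BJ)/def2-SVP in the gas phase. Going from electronic energy to enthalpy at B3LYP-D3(BJ)/def2-SVP in the gas phase moves the barrier, counted from the separated molecules, by 0.7 kcal/mol: the two values count as about the same. Free energy is the next stop, and there the calculation arrives at a 21.3 kcal/mol barrier above the separated molecules, in free energy (harmonic, 1 atm) at ωB97M-V/def2-TZVP//B3LYP-D3(BJ)/def2-SVP in the gas phase. Going from electronic energy to free energy (harmonic, 1 atm) at B3LYP-D3(BJ)/def2-SVP in the gas phase raises the barrier, counted from the separated molecules, by 14.0 kcal/mol.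

The treatment of low modes after Grimme places each vibration's entropy between that of a harmonic oscillator and that of a free rotor, closer to the rotor the softer the vibration, and leaves zero-point energy and enthalpy harmonic. Treated that way, the step carries a 21.4 kcal/mol barrier above the separated molecules, in free energy (low modes after Grimme, 1 atm) at ωB97M-V/def2-TZVP//B3LYP-D3(BJ)/def2-SVP in the gas phase.

The last choice is the standard state. For the harmonic treatment, that choice brings a 19.4 kcal/mol barrier above the separated molecules, in free energy (harmonic, 1 M) at ωB97M-V/def2-TZVP//B3LYP-D3(BJ)/def2-SVP in the gas phase. For the low modes after Grimme, it brings a 19.5 kcal/mol barrier above the separated molecules, in free energy (low modes after Grimme, 1 M) at ωB97M-V/def2-TZVP//B3LYP-D3(BJ)/def2-SVP in the gas phase.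

Where does the step lead? The step ends with a reaction energy of -75.0 kcal/mol between the minima at the two ends of the path, in electronic energy at ωB97M-V/def2-TZVP//B3LYP-D3(BJ)/def2-SVP in the gas phase. The same two minima show a reaction energy of -67.0 kcal/mol between the minima at the two ends of the path, in electronic energy at B3LYP-D3(BJ)/def2-SVP in the gas phase.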